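`COC(=O)c1ccc(S[C:9]([O:3][CH2:8][CH:4]=[CH2:1])=[S:5])cc1>>COC(=O)c1ccc(S[C:9](=[O:3])[S:5][CH2:1][CH:4]=[CH2:8])cc1`

`O=[N+]([O-])c1ccc(S[C:9]([O:3][CH2:8][CH:4]=[CH2:1])=[S:5])cc1>>O=[N+]([O-])c1ccc(S[C:9](=[O:3])[S:5][CH2:1][CH:4]=[CH2:8])cc1`

As drawn, from left to right, either reaction is a [3,3] rearrangement of an O-allylic thiono compound to the S-allylic thiolo compound, drawn as one step.

What stays the same in the 4-(methoxycarbonyl)phenyl member and the 4-nitrophenyl member is the whole reacting core. In each reactant, C9 carries three heteroatoms: S5 as a double-bonded sulfur, O3 with an allyl chain on it, and an unlabelled sulfur that links C9 to the aryl ring. The chain runs O3, C8, C4, C1, and its double bond joins C4 and C1. In both reactions S5-C1 forms and O3-C8 breaks. Around those two changes, C9-O3 rises to a double bond, S5-C9 drops to a single bond, C8-C4 rises to a double bond and C4-C1 drops to a single bond. S5, C9, O3, C8, C4 and C1 are the six atoms of the ring at the transition state.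

The one changed group is the para substituent on the aryl ring: a methyl ester in the 4-(methoxycarbonyl)phenyl member, a nitro group in the 4-nitrophenyl member. It stands on no reacting atom and next to none; the ring and the unlabelled sulfur link it to C9. Each product has C9 as a carbonyl carbon with O3 on it, S5 carries the allyl chain through C1, C8 is now the terminal alkene carbon, and the aryl sulfur stays on C9.

The zero of both barriers is the reactant at its lowest located minimum; the kind of energy and the medium stay the same throughout: electronic energy, in the gas phase; the energies at both levels rest on the geometries optimised at B3LYP-D3(BJ)/def2-SVP; at 1.0 kcal/mol or less a gap counts as too close to call.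

For the 4-(methoxycarbonyl)phenyl member the barrier at B3LYP-D3(BJ)/def2-SVP is 25.7 kcal/mol, for the 4-nitrophenyl member it is 24.4 kcal/mol; the gap is 1.3 kcal/mol, and the lower barrier is the 4-nitrophenyl member's.

At B3LYP-D3(BJ)/def2-TZVP the barrier is 24.0 kcal/mol for the 4-(methoxycarbonyl)phenyl member and 23.1 kcal/mol for the 4-nitrophenyl member; the gap, 0.9 kcal/mol, is too close to call.

With the change of level the 4-(methoxycarbonyl)phenyl member's barrier moves by -1.7 kcal/mol and the 4-nitrophenyl member's by -1.3 kcal/mol; the gap, the 4-nitrophenyl member's barrier less the 4-(methoxycarbonyl)phenyl member's, goes from -1.3 kcal/mol to -0.9 kcal/mol: a move of 0.4 kcal/mol.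

Over 143 counted pairs, made of 121 reactions of this class, the sizes of the moves have these medians: 1.4 kcal/mol for a barrier, 0.3 kcal/mol for a gap; for eight of ten gaps the move is 0.8 kcal/mol or less; of the 79 pairs whose gap is called at B3LYP-D3(BJ)/def2-SVP, the order at B3LYP-D3(BJ)/def2-TZVP is the same in 63, the reverse in none and too close to call in 16; the count takes in this pair too.

Where a further pair of the class comes in, the gap at B3LYP-D3(BJ)/def2-TZVP is usually found within 0.8 kcal/mol of the gap at B3LYP-D3(BJ)/def2-SVP; a barrier by itself moves by 1.4 kcal/mol in the median, at least twice as far as a gap (0.3 kcal/mol); these numbers leave aside how near either level comes to the truth.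

This pair's own move of the gap, 0.4 kcal/mol, lies within the 0.8 kcal/mol that covers eight cases of ten; the 4-nitrophenyl member has the lower barrier at B3LYP-D3(BJ)/def2-SVP; at B3LYP-D3(BJ)/def2-TZVP the two are too close to call.

How often such an estimate holds was counted on some computed cases of the class; for further cases it may hold less often.

The members are compared by their boat transition states, and the chair ones are left out.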